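I start with the drawing. The diene is `C/[CH:5]=[CH:3]/[CH:2]=[CH2:1]`, with a methyl group on C5 and a bare methylene end at C1. The imine is `C/[N:8]=[CH:7]/c1ccoc1`, with a methyl group on N8 and the 3-furyl group on C7. Its partner in the pair is `C/[N:8]=[CH:7]/C1OCCO1`, with the 1,3-dioxolan-2-yl group on C7. That is the one change. The varied group sits on C7, an atom that gains a bond.

Now the step as drawn: `C/[CH:5]=[CH:3]/[CH:2]=[CH2:1].C/[N:8]=[CH:7]/c1ccoc1>>C[C@@H:5]1[CH:3]=[CH:2][CH2:1][N:8](C)[C@H:7]1c1ccoc1`. Two bonds form: C5-C7 and C1-N8. C3-C2 rises to a double bond. C5-C3 drops to a single bond, C2-C1 drops to a single bond and C7-N8 drops to a single bond. In both members the reacting atoms form a ring of six atoms at an exo transition state.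

What would the group do? The forecaster reasoned that the barrier would hang on how electrophilic C7 would be and on what the imine would lose as C7 rehybridized. The forecaster argued that the two oxygens of the 1,3-dioxolan-2-yl group would withdraw electrons inductively and that this group would have no conjugation to give up. The forecaster thought that the 3-furyl group would be conjugated with the imine and would have to sacrifice part of that when C7 pyramidalized. The forecaster reasoned that the ring oxygen would blunt C7 by donating electron density. The forecaster expected the 1,3-dioxolan-2-yl member to have the lower barrier and guessed a size for the gap.

Unless the sentence names something else, read every energy as electronic energy at ωB97M-V/def2-TZVP on geometries from B3LYP-D3(BJ)/def2-SVP in the gas phase and every barrier as measured from the separated molecules. The blind forecast that the 1,3-dioxolan-2-yl member would have the lower barrier holds: the barrier in electronic energy above the separated molecules at ωB97M-V/def2-TZVP//B3LYP-D3(BJ)/def2-SVP in the gas phase for the 3-furyl member, 25.3 kcal/mol, is higher than that for the 1,3-dioxolan-2-yl member, 22.3 kcal/mol. As for the size, the blind forecast of 2.0 kcal/mol for the gap by which the 1,3-dioxolan-2-yl member would lie below the other, both barriers taken in electronic energy above the separated molecules at ωB97M-V/def2-TZVP//B3LYP-D3(BJ)/def2-SVP in the gas phase, came out 1.0 kcal/mol too small, which counts as a hit. Across the pair, the barrier in electronic energy above the separated molecules at ωB97M-V/def2-TZVP//B3LYP-D3(BJ)/def2-SVP in the gas phase of the 3-furyl member lies 3.0 kcal/mol above that of the 1,3-dioxolan-2-yl member.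

Now I look at each transition state. By bond order is meant the Wiberg bond order in the IAO basis, by charge the IAO charge, at B3LYP-D3(BJ)/def2-SVP. The transition state is early in both members.

The group stands on C7. I go there next, to C7 and its new partner C5. The two members are about the same in the mean share of their change in bond order that the two forming bonds have made, the charge on C5 and the charge on C7, all at the transition state.

Now I set C1-N8 beside C5-C7. C1-N8 is further along than C5-C7 at the transition state of the 3-furyl member.

How evenly do the two new bonds change? The synchronicity at the transition state of the 1,3-dioxolan-2-yl member, 0.88, is larger than that at the transition state of the 3-furyl member, 0.53.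

Where does the step end? The reaction energy in electronic energy between the separate, relaxed molecules of the two sides at ωB97M-V/def2-TZVP//B3LYP-D3(BJ)/def2-SVP in the gas phase for the 3-furyl member, -30.2 kcal/mol, is higher than that for the 1,3-dioxolan-2-yl member, -34.3 kcal/mol.

One atom remains: N8, the partner of C7 in the imine. The charge on N8 at the transition state of the 3-furyl member, -0.19 e, is more positive than that at the transition state of the 1,3-dioxolan-2-yl member, -0.25 e.

Does the charge on N8 go along with the barrier here?

In this pair the lower barrier in electronic energy above the separated molecules at ωB97M-V/def2-TZVP//B3LYP-D3(BJ)/def2-SVP in the gas phase goes with the more negative charge on N8 at the transition state.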